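A: Here is the step: `CC(=O)N(C)[c:9]1cc[c:11]([O:5][CH2:6][CH:7]=[CH2:10])[cH:1][cH:2]1>>CC(=O)N(C)[C:9]1=[CH:2][C@H:1]([CH2:10][CH:7]=[CH2:6])[C:11](=[O:5])C=C1`. C1-C10 has to form and O5-C6 has to break.

B: Where do those atoms sit in the reactant?

A: O5 is bonded to C11 of the six-membered carbon ring and carries the allyl group through C6. C7 is the middle carbon of that group and C10 its terminal one. C1 is the ring carbon next to C11. The step drawn here, read from left to right, is a Claisen-type [3,3]-sigmatropic rearrangement of an allyl vinyl or allyl aryl ether, sulfide or amine.

B: What else changes between the two drawn structures?

A: C11-O5 rises to a double bond and C1-C11 drops to a single bond. In the allyl part, C6-C7 rises to a double bond and C7-C10 drops to a single bond. In the ring, C1-C2 drops to a single bond and C2-C9 rises to a double bond. C1 ends up carrying a hydrogen and the allyl group, now joined through C10, and the nitrogen stays on C9.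

B: At which level was the geometry found?

A: The saddle point and the minima on both sides were optimised at B3LYP-D3(BJ)/def2-SVP in gas phase. The ring of the reacting atoms at the saddle point has six atoms, in a boat shape.

B: How high is the barrier, then, and where does the product lie? And what do other levels give for those two numbers?

A: Unless something else is named, an energy here is an electronic energy at B3LYP-D3(BJ)/def2-SVP in the gas phase and a barrier is counted from the reactant at its lowest located minimum. For this step the calculation finds a 37.5 kcal/mol barrier at B3LYP-D3(BJ)/def2-SVP in the gas phase, in electronic energy, above the reactant at its lowest located minimum. For the product it gives a 12.2 kcal/mol reaction energy at B3LYP-D3(BJ)/def2-SVP in the gas phase, in electronic energy, between the reactant and the product, each at its lowest located minimum.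

B: Now M06-2X/6-31G(d), as a single point on those structures?

A: There the saddle point comes out with a 46.8 kcal/mol barrier at M06-2X/6-31G(d)//B3LYP-D3(BJ)/def2-SVP in the gas phase, in electronic energy, above the reactant at its lowest located minimum. The product comes with a 13.2 kcal/mol reaction energy at M06-2X/6-31G(d)//B3LYP-D3(BJ)/def2-SVP in the gas phase, in electronic energy, between the reactant and the product, each at its lowest located minimum. With B3LYP-D3(BJ)/def2-SVP as the reference, M06-2X/6-31G(d)//B3LYP-D3(BJ)/def2-SVP gives a barrier, counted from the reactant at its lowest located minimum, that is 9.3 kcal/mol higher, in electronic energy in the gas phase.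

B: And ωB97M-V/def2-TZVP, again as a single point?

A: This time the saddle point carries a 44.8 kcal/mol barrier at ωB97M-V/def2-TZVP//B3LYP-D3(BJ)/def2-SVP in the gas phase, in electronic energy, above the reactant at its lowest located minimum. The product carries a 10.3 kcal/mol reaction energy at ωB97M-V/def2-TZVP//B3LYP-D3(BJ)/def2-SVP in the gas phase, in electronic energy, between the reactant and the product, each at its lowest located minimum. With B3LYP-D3(BJ)/def2-SVP as the reference, ωB97M-V/def2-TZVP//B3LYP-D3(BJ)/def2-SVP gives a barrier, counted from the reactant at its lowest located minimum, that is 7.3 kcal/mol higher, in electronic energy in the gas phase.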